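How close can somebody get to the barrier and the transition state of this reaction from the drawn molecules alone?

Let us begin with what the forecaster could see, and what not. The forecaster judged from the drawn structures, with the bonds that change named to it. Any number the calculation would give stayed hidden from it. You and I can begin where it began, with the reaction as drawn: `C=C[N:2]=[N+:1]=[N-:6].FC[C:4]#[CH:5]>>C=C[n:2]1[n:1][n:6][cH:5][c:4]1CF`.

As drawn, from left to right, this step is a 1,3-dipolar cycloaddition of an azide to an alkyne.

Partner A is `C=C[N:2]=[N+:1]=[N-:6]`, which bears N1, N2 and N6, and partner B is `[CH:5]#[C:4]CF`, which bears C4 and C5.

Read the drawing slowly, and keep your finger on the labels. In partner A the chain of three nitrogens runs N2, N1, N6. N2 carries a vinyl group, N1 in the middle carries the formal positive charge, and N6 at the open end carries the formal negative one. In partner B the triple bond joins C4 and C5. C4 carries the fluoromethyl group and C5 carries a hydrogen. The labels tell you which ends meet: N2-C4 forms and N6-C5 forms. The product is a five-membered ring of three nitrogens and two carbons, with the vinyl group and the fluoromethyl group on neighbouring ring atoms.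

Now follow the forecaster's reasoning. The forecaster reasoned that the fluoromethyl group on C4 should make the alkyne a somewhat better acceptor toward N6. It expected a barrier a bit below that of a plain alkyl alkyne because of this activation. The forecaster expected N6-C5 to be the shorter of the two new contacts at the transition state, because it mistook N6 for the more nucleophilic azide terminus, which is in fact the substituted nitrogen N2, and took C5 to be the more electrophilic alkyne carbon. It expected N2-C4 to be the longer one. The forecaster pictured a transition state roughly midway between reactants and product. It would be neither clearly early nor clearly late.

Let us open the calculation and take one item at a time, the geometry before the energies. What shape does the path have? Along the path the bonds change in one stage.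

How long are the new contacts? Take the bond at the vinyl-bearing nitrogen: the optimised structure has an N2-C4 distance of 2.23 Å at the transition state. The forecast of 2.30 Å for N2-C4 proved 0.07 Å too long, which counts as a hit. At the terminal alkyne carbon the computed geometry has an N6-C5 distance of 2.09 Å. The forecast of 2.15 Å for N6-C5 proved 0.06 Å too long, which counts as a hit. For scale, the path ends with an N2-C4 distance of 1.37 Å at the product end of the path and an N6-C5 distance of 1.37 Å.

For the next measure, by bond order is meant the Wiberg bond order in the IAO basis, by charge the IAO charge, at B3LYP-D3(BJ)/def2-SVP. The two forming bonds stand at a bond order of 0.25 for N2-C4 at the transition state and a bond order of 0.34 for N6-C5. Inside the two partners the calculation has a bond order of 2.11 for N1-N6 and a bond order of 2.52 for C4-C5. How far have the forming bonds come at that point? N2-C4 has covered 20% of the way to its product bond order, and N6-C5 has covered 25% of the way to its product bond order. The two forming bonds have made 23% of their change in bond order on average. The blind forecast that the transition state would be central does not hold: this is an early transition state.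

That leaves the energies. Ahead of any energy, one convention: the level is ωB97M-V/def2-TZVP//B3LYP-D3(BJ)/def2-SVP in the gas phase, the energies are given in electronic energy and a barrier is counted from the separated molecules, unless something else is named. Over the whole step the calculation reaches a reaction energy of -73.4 kcal/mol in electronic energy between the separate, relaxed molecules of the two sides at ωB97M-V/def2-TZVP//B3LYP-D3(BJ)/def2-SVP in the gas phase.

The price of distorting each partner comes up next. The electronic distortion energy of partner A at B3LYP-D3(BJ)/def2-SVP in the gas phase, 19.0 kcal/mol, is larger than that of partner B, 7.1 kcal/mol. Set against that stands an electronic interaction energy of -13.5 kcal/mol between the two distorted partners at the transition state at B3LYP-D3(BJ)/def2-SVP in the gas phase.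

How high is the climb? Two figures remain. One is a barrier that comes to 12.7 kcal/mol in electronic energy above the separated molecules at B3LYP-D3(BJ)/def2-SVP in the gas phase. The other is a barrier that comes to 19.0 kcal/mol in electronic energy above the separated molecules at ωB97M-V/def2-TZVP//B3LYP-D3(BJ)/def2-SVP in the gas phase. The blind forecast of 17.5 kcal/mol for the barrier in electronic energy above the separated molecules at ωB97M-V/def2-TZVP//B3LYP-D3(BJ)/def2-SVP in the gas phase proved 1.5 kcal/mol too low, which counts as a hit.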